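`CC(C)C[C:2]#[N+:4][S-:7].CS[CH:8]=[CH2:6]`

Start with the bonds you have to make: C2-C8 and S7-C6 form in the reaction `CC(C)C[C:2]#[N+:4][S-:7].CS[CH:8]=[CH2:6]>>CS[C@H:8]1[C:2](CC(C)C)=[N:4][S:7][CH2:6]1`. Nothing is broken outright. Two further bonds change their order as drawn: C8-C6 drops to a single bond, and C2-N4, a triple bond on the left, stands as a double bond on the right.

As drawn, from left to right, this step is a 1,3-dipolar cycloaddition of a nitrile sulfide to an alkene.

Now read the two partners on the drawing. In the left-hand molecule, C2 carries the isobutyl group, N4 bears the formal positive charge and S7 the formal negative charge. In the alkene, C8 carries the methylthio group and C6 is the methylene end. The chain C2, N4, S7 has two ends, and each of them finds a carbon of the alkene: C2 goes to C8, and S7 goes to C6. The product is drawn with a five-membered ring that holds one sulfur, one nitrogen and three carbons. Trace it yourself: start at C8, step to C2, on to N4, to S7, to C6, and back to C8.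

All of that you can read from the structures. The energy along the path you cannot, so let us walk it from the reactant end, and I will set the terms now. What follows is electronic energy at B3LYP-D3(BJ)/def2-SVP in the gas phase wherever nothing else is named, with each barrier counted from the complex of the two partners. The bond orders are of Wiberg's kind, in the IAO basis.

Keep your eye on C2 and C8, and on S7 and C6. In the calculation, at 25% of the stretch of the path in which the bonds change the electronic energy at B3LYP-D3(BJ)/def2-SVP in the gas phase is 12.8 kcal/mol above the complex of the two partners, with C2-C8 at 2.41 Å (bond order 0.15), S7-C6 at 2.78 Å (0.16).

Where does the transition state lie? The transition state lies at 39% of the stretch of the path in which the bonds change.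

Is that place early or late? Judged by how far the bond changes have come, the transition state is early.

How high is that saddle point? The climb comes out as a barrier in electronic energy above the complex of the two partners at B3LYP-D3(BJ)/def2-SVP in the gas phase that comes to 14.7 kcal/mol. Next to it stands a barrier in electronic energy above the complex of the two partners at ωB97M-V/def2-TZVP//B3LYP-D3(BJ)/def2-SVP in the gas phase that comes to 17.9 kcal/mol.

Do C2-C8 and S7-C6 change together or one after the other? At the transition state, C2-C8 and S7-C6 are about equally far along. Taking each bond alone, C2-C8 is half changed at 51% of the stretch of the path in which the bonds change, and S7-C6 is half changed at 53% of that stretch.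

How many stages does the path have? The path runs in one stage.

Now look again at C2 and C8, and at S7 and C6. On the computed path, at 74% of the stretch of the path in which the bonds change the electronic energy at B3LYP-D3(BJ)/def2-SVP in the gas phase is 3.2 kcal/mol below the complex of the two partners, with C2-C8 at 1.74 Å (bond order 0.82), S7-C6 at 2.40 Å (0.74).

At 74% of that stretch the path is not yet at its end: the energy there lies 30.4 kcal/mol above the minimum at the product end of the path. The step as a whole comes with a reaction energy of -33.6 kcal/mol in electronic energy between the minima at the two ends of the path at B3LYP-D3(BJ)/def2-SVP in the gas phase. On the same geometries the more reliable ωB97M-V/def2-TZVP gives this step a reaction energy of -41.3 kcal/mol.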